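Student: How close can somebody get to the transition state of this decarboxylation from the drawing alone?

Let us begin with what the forecaster had and what it lacked. It had the reactant `C/[C:2](=[N:6]/O)[CH2:1][C:9](=O)[OH:4]`, the two products `C[C:2]([NH:6]O)=[CH2:1]` and `O=[C:9]=[O:4]`, and the list of bonds that change. It had no energy, no length and no bond order from any calculation.

The drawing itself says this. The acid group hangs on the methylene carbon C1, and C1 is joined to the oxime carbon C2. The acid proton H4 sits on O4. In the products the former H4 is on N6, so N6-H4 forms and O4-H4 breaks. C1-C9 breaks, and C9 leaves with its two oxygen atoms. C1-C2 and C9-O4 rise to double bonds, and C2-N6 drops to a single bond. The reacting atoms O4, H4, N6, C2, C1 and C9 make up a ring of six atoms at the transition state.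

Now the forecast. The forecaster reasoned that the oxime nitrogen could accept the proton and, mistakenly, that its hydroxyl group would leave the way open (in the drawn Z oxime the hydroxyl lies on the same side as the acid group, and the nitrogen lone pair points away from the acid). It thought that the stable departing fragment should bring the barrier down compared with a plain cleavage between two carbon atoms. Against that, the forecaster argued that trading the carbon-nitrogen double bond for a carbon-carbon double bond would cost energy. It therefore expected a barrier somewhat above that of a plain beta-keto acid decarboxylation. For the geometry, the forecaster pictured O4-H4 as stretched, with H4 roughly midway on its journey. It expected C1-C9 to be drawn out well beyond a normal single bond but still short of separation. From the proton midway and the carbon-carbon bond partly broken, the forecaster concluded that the transition state would be central.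

We turn to the calculation, geometry to begin with. The proton starts from an O4-H4 distance of 0.98 Å at the reactant end of the path, and the optimised saddle point has an O4-H4 distance of 1.37 Å at the transition state. The forecast of 1.25 Å for O4-H4 is 0.12 Å shorter than the calculated value and counts as a hit. On the acceptor side the same structure shows an N6-H4 distance of 1.20 Å.

The carbon-carbon bond comes next. It starts from a C1-C9 distance of 1.54 Å at the reactant end of the path, and the calculation finds a C1-C9 distance of 1.87 Å at the transition state. On this length, the forecast of 2.15 Å for C1-C9 is 0.28 Å longer than the calculated value.

How far has each bond come? A convention is needed here: by bond order is meant the Wiberg bond order in the IAO basis, by charge the IAO charge, at B3LYP-D3(BJ)/def2-SVP. Counted that way, N6-H4 has covered 59% of the way to its product bond order at the transition state, and O4-H4 has covered 58% of the way to its product bond order. For the remaining bond, C1-C9 has covered 42% of the way to its product bond order. Over the set, the three forming and breaking bonds have made 53% of their change in bond order on average. As to where the saddle point lies, the blind forecast that the transition state would be central holds: the transition state is central.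

The energy remains, and it too needs its convention: what follows is electronic energy at ωB97M-V/def2-TZVP on geometries from B3LYP-D3(BJ)/def2-SVP in the gas phase wherever nothing else is named, with each barrier counted from the minimum at the reactant end of the path. The end points of the path are separated by a 3.8 kcal/mol reaction energy in electronic energy between the minima at the two ends of the path at ωB97M-V/def2-TZVP//B3LYP-D3(BJ)/def2-SVP in the gas phase. The climb to the six-atom ring comes out as a barrier in electronic energy above the minimum at the reactant end of the path at ωB97M-V/def2-TZVP//B3LYP-D3(BJ)/def2-SVP in the gas phase that comes to 46.0 kcal/mol. The blind forecast of 28.0 kcal/mol for the barrier in electronic energy above the minimum at the reactant end of the path at ωB97M-V/def2-TZVP//B3LYP-D3(BJ)/def2-SVP in the gas phase lies 18.0 kcal/mol under the calculated value.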